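`CO[C@@:8]12[CH:7]=[CH:5][C@@H:2]([O:10][C:11]1=O)[CH:4]=[C:1]2SC`

How far along its path does the saddle point of this step lie, and does the step go with others of its class?

Start with the bonds: C8-C11 and C2-O10 have to break, and none has to form. Take the step as drawn, with the reactant on the left and the two products on the right: `CO[C@@:8]12[CH:7]=[CH:5][C@@H:2]([O:10][C:11]1=O)[CH:4]=[C:1]2SC>>CO[c:8]1[cH:7][cH:5][cH:2][cH:4][c:1]1SC.O=[C:11]=[O:10]`. As drawn, from left to right, this step is a retro-Diels-Alder loss of carbon dioxide from the bicyclic adduct of a 2-pyrone and an alkyne.

Now go through the reactant slowly, atom by atom. Six carbons form a ring in it, and a bridge of two atoms spans that ring from one side to the other. Walking round the ring you meet C8, C7, C5, C2, C4 and C1, and then you are back at C8. The bridgeheads are C8 and C2, and the bridge between them runs through C11 and O10. Each of the two breaking bonds runs from a bridgehead into that bridge, C8-C11 at one end and C2-O10 at the other.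

Next, look at what the atoms carry. C8 has no hydrogen: it bears a methoxy group and is bonded to C7, C1 and C11. Its ring neighbour C1 bears a methylthio group and is drawn double to C4. C2 bears one hydrogen and is bonded to O10, C5 and C4. C7 and C5 are joined by a double bond and carry one hydrogen each, and C4 carries one hydrogen as well. C11 bears a doubly bonded oxygen in addition to O10.

Now read across to the product side. C11 keeps O10 and its carbonyl oxygen, O10-C11 rises to a double bond, and this unit stands on the right as carbon dioxide. The six ring carbons stay bonded to one another and are drawn as a benzene ring. That ring has the methoxy group on C8, the methylthio group on the neighbouring C1, and hydrogens on C7, C5, C2 and C4. In it, C8-C7, C8-C1, C5-C2 and C2-C4 gain double-bond character, while C7-C5 and C1-C4, drawn double in the reactant, become bonds of the benzene ring. Every labelled atom of the reactant is found again in one of the two products.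

Energies are electronic, at B3LYP-D3(BJ)/def2-SVP in the gas phase, counted from the minimum at the reactant end of the path; how far a bond has come means the share made of its change in Wiberg bond order between the path's two ends. 11.4 kcal/mol is the barrier, -57.0 kcal/mol the reaction energy. At the saddle point C8-C11 measures 1.76 Å (bond order 0.64) and C2-O10 measures 1.89 Å (bond order 0.47). At the saddle point the two breaking bonds have come 37% of their way on the mean; its class, 372 steps computed alike, has a median of 39%, with eight of ten from 36% to 41%: this step lies at the lower edge of that span, within a point of its end. Cut in two at their median reaction energy, -53.4 kcal/mol, these steps stand so: the more downhill half has its saddle points at a median of 39%, the other half at 39%: within a point of each other: in this class the two halves do not part; this step is of the more downhill half. Over 167 classes computed alike the classes' saddle points lie at a median of 26% in the most downhill third of the classes, by their median reaction energies (-107.9 kcal/mol to -35.0 kcal/mol), of 39% in the middle third and of 51% in the third at the uphill end (-7.8 kcal/mol to +38.4 kcal/mol); this step's class, at -53.4 kcal/mol, stands in the first third; for related steps textbooks know this direction, the more downhill the earlier the saddle point, as the Hammond postulate. In 0 of every 100 steps of this step's class the bond that stands in C8-C11's place is further along at the saddle point than the one in C2-O10's, in 83 the other way round; in 17 the two are level or no call can be made; in this step C2-O10 is the further along. A next step of this step's class has 3 points to allow for around the class's median: eight of ten or more of its steps keep within that.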